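`CCC(=O)[N-:2][N+:4](C)=[CH2:1].COC(=O)[CH:5]=[CH2:6]`

N2 carries a propanoyl group and C5 a methoxycarbonyl group in the step drawn as `CCC(=O)[N-:2][N+:4](C)=[CH2:1].COC(=O)[CH:5]=[CH2:6]>>CCC(=O)[N:2]1[N:4](C)[CH2:1][CH2:6][C@H:5]1C(=O)OC`. The step drawn here, read from left to right, is a 1,3-dipolar cycloaddition of an azomethine imine to an alkene. One molecule on the left, `[CH2:1]=[N+:4](C)[N-:2]C(=O)CC`, is the dipole: its three-atom chain runs from the methylene carbon C1 through N4, which carries a methyl group and the formal positive charge, to N2, which carries the formal negative charge. C1 and N4 are joined by a double bond. The other molecule on the left, `[CH2:6]=[CH:5]C(=O)OC`, is methyl acrylate, with its double bond between C5, which bears one hydrogen, and the methylene carbon C6. The right side holds a single molecule, `CCC(=O)[N:2]1[C@H:5](C(=O)OC)[CH2:6][CH2:1][N:4]1C`, built around a five-membered ring of C1, C6, C5, N2 and N4. Two bonds are new, and each joins one end of the dipole to one end of the alkene: C1-C6 forms between the two methylene carbons, and N2-C5 forms between the nitrogen and the ester-bearing carbon. The drawing marks no bond as broken outright. In the same step, C1-N4 drops to a single bond, and C6-C5 drops to a single bond. The two formal charges of the dipole are gone from the product, which is neutral as drawn. C5 is drawn there as a stereocentre with one defined configuration. Throughout this class two molecules become one; geometries, harmonic frequencies and energies are all computed at B3LYP-D3(BJ)/def2-SVP in the gas phase; for both reaction energies the reactant side's energy is taken off the product side's: a difference between the separate, relaxed molecules of the two sides. This step has an electronic reaction energy of -47.8 kcal/mol; with zero-point energy it stands at -43.3 kcal/mol: a correction of +4.5 kcal/mol. The correction is a change in zero-point energy, the energy that every vibration keeps even at absolute zero: two molecules end as one, so free motion has turned into further vibrations, and the product side holds more zero-point energy. For the 22,029 computed steps of whatever class in which two molecules become one, the largest with 28 non-hydrogen atoms, the median correction is +4.5 kcal/mol, four in five from +3.4 kcal/mol to +5.6 kcal/mol; for a similar step of a class not counted here: add 4.5 kcal/mol to its electronic reaction energy; margin 1.1 kcal/mol. That count is mostly of cycloadditions, though, and a whole class of any kind can lie outside its margin. Narrowed to this class (238 counted steps) the median correction is +4.7 kcal/mol and four in five fall between +4.3 kcal/mol and +5.1 kcal/mol; the step told here stands inside that range. The class's rule gives a further step's reaction energy with zero-point energy as its electronic reaction energy plus 4.7 kcal/mol, give or take 0.4 kcal/mol, as far as that range reaches from the median; a margin here is on the correction alone, not on the reaction energy's own accuracy. For this step the coarser estimate, -43.3 kcal/mol, meets the computed value to the tenth. By the class's rule the estimate is -47.8 kcal/mol plus 4.7 kcal/mol, or -43.1 kcal/mol: a gap of 0.2 kcal/mol to the computed -43.3 kcal/mol, inside that rule's margin of 0.4 kcal/mol; here the coarser rule comes nearer.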